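Look with me at the groups around the reacting atoms in this reaction: `COC(=O)[C:8](/[CH:5]=[N:7]/c1ccccc1Cl)=[N+:6]=[N-:3]>>COC(=O)[c:8]1[cH:5][n:7](-c2ccccc2Cl)[n:3][n:6]1`. As drawn, from left to right, this step is a ring closure of an alpha-diazoimine to a 1,2,3-triazole.

What sits on C8? Three neighbours: the methyl ester group, the diazo nitrogen N6 and the carbon C5, so C8 bears no hydrogen. Now the diazo group itself. C8 is joined to N6, and N6 is joined to the end nitrogen N3. As drawn, N6 carries the formal plus charge and N3 the formal minus charge. What about C5? It bears one hydrogen, a single bond joins it to C8, and a double bond joins it to N7. And N7? It has C5 on one side and, on the other, a phenyl ring with a chlorine on the ring carbon next to the one attached to N7. Read along the reactant and you find a chain of five atoms, N3, N6, C8, C5 and N7, with a nitrogen at each end. The ester group and the chlorophenyl ring stand outside that chain.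

Which bonds change? N7-N3 forms, and this new bond closes the chain. C5-C8 rises to a double bond. N7-C5 drops to a single bond, and so does C8-N6. N6-N3 is drawn double on both sides, so the drawing alone gives it no change. What is new in the product? It has a five-membered ring with three nitrogens in a row, and the formal charges are gone. N7 now bears N3 as well as C5 and the chlorophenyl ring.

Counted from the reactant at its lowest located minimum: electronic energies, gas phase, geometries from B3LYP-D3(BJ)/def2-SVP throughout. From B3LYP-D3(BJ)/def2-SVP to ωB97M-V/def2-TZVP this step's barrier goes from 7.0 kcal/mol to 10.4 kcal/mol: by +3.4 kcal/mol. Its class, 65 steps computed alike, has a median of +1.9 kcal/mol for that change, with eight of ten from +0.4 kcal/mol to +2.6 kcal/mol: this step lies over the upper end of that span. Add the class's median to a barrier at B3LYP-D3(BJ)/def2-SVP: in eight of ten or more of these steps the sum lay within 1.5 kcal/mol of the barrier at ωB97M-V/def2-TZVP; on a next step of the class allow for as much. This step's own sum, 8.9 kcal/mol, misses its barrier at ωB97M-V/def2-TZVP by 1.5 kcal/mol: within the allowance; the allowance is the longer of the span's two sides, so a step beyond the span's nearer end can still lie within the allowance; taken as it is, the barrier at B3LYP-D3(BJ)/def2-SVP misses that at ωB97M-V/def2-TZVP by 3.4 kcal/mol; this step is one of the 65 steps counted.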